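`CC(C)C/[CH:9]=[CH:8]/[CH2:7][SiH:1](C)C>>CC(C)C[C@H:9]([CH:8]=[CH2:7])[SiH:1](C)C`

`C[SiH:1](C)[CH2:7]/[CH:8]=[CH:9]/c1cc(F)cc(F)c1>>C[SiH:1](C)[C@H:9](c1cc(F)cc(F)c1)[CH:8]=[CH2:7]`

As drawn, from left to right, either reaction is a 1,3-silyl shift of an allylsilane.

The single change between the two structures is the group on C9: an isobutyl group in the isobutyl member, a 3,5-difluorophenyl group in the 3,5-difluorophenyl member. Each reactant is an open chain in which a dimethylsilyl group stands on a methylene carbon. Its silicon, Si1, carries one hydrogen and two methyl groups and is bonded to C7. C7 is singly bonded to C8, and C8 is doubly bonded to C9. In the isobutyl member, C9 is attached to the methylene carbon of the isobutyl group, and that carbon is bonded to a carbon bearing two methyl groups. In the 3,5-difluorophenyl member, C9 is attached directly to a benzene ring with fluorine atoms at both meta positions. In both reactions, the Si1-C9 bond forms and the Si1-C7 bond breaks. C7-C8 rises to a double bond, and C8-C9 drops to a single bond. The varied group therefore sits directly on an atom that gains a bond to silicon. In each product, C9 is a stereocentre bearing hydrogen, Si1, the varied group and a terminal vinyl group made up of C8 and C7.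

Both members' barriers are counted from the reactant at its lowest located minimum; one set of geometries, from the gas phase, serves both media; the numbers compared are electronic energies at B3LYP-D3(BJ)/def2-SVP; gaps of 1.0 kcal/mol or less are left uncalled.

The barriers in the gas phase are 51.3 kcal/mol for the isobutyl member and 47.5 kcal/mol for the 3,5-difluorophenyl member; between the two lies a gap of 3.8 kcal/mol, the 3,5-difluorophenyl member being the lower.

The isobutyl member comes to a barrier of 50.7 kcal/mol in a conductor-like polarizable continuum model of acetonitrile, the 3,5-difluorophenyl member to one of 45.8 kcal/mol; the 3,5-difluorophenyl member's is the lower by 4.9 kcal/mol.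

The change from the gas phase to the conductor-like model of acetonitrile moves the isobutyl member's barrier by -0.6 kcal/mol and the 3,5-difluorophenyl member's by -1.7 kcal/mol; the gap, the 3,5-difluorophenyl member's barrier less the isobutyl member's, goes from -3.8 kcal/mol to -4.9 kcal/mol: a move of 1.1 kcal/mol.

Taking the counted pairs of the class together, 245 pairs of 186 reactions, by size, the median move is 1.1 kcal/mol for a barrier and 0.3 kcal/mol for a gap, and eight gaps of ten move by 0.9 kcal/mol or less; among the 158 pairs with a called gap in the gas phase the order is the same in the conductor-like model of acetonitrile for 152, the other way round for none and too close to call for 6; this pair is one of those counted.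

For a further pair of this class, the gap in the conductor-like model of acetonitrile is usually found within 0.9 kcal/mol of the gap in the gas phase; a single barrier is another matter: its median move, 1.1 kcal/mol, is at least twice the gap's, 0.3 kcal/mol; these numbers are on the change of medium alone, not on how true the continuum model is.

Worked on this pair: a move of 1.1 kcal/mol, beyond the allowance of 0.9 kcal/mol; the pair's order holds: the 3,5-difluorophenyl member has the lower barrier in the gas phase and in the conductor-like model of acetonitrile.

How often such an estimate holds was counted on some computed cases of the class; for further cases it may hold less often.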